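The starting molecule is a five-membered ring that holds one oxygen, a methylene group next to it, a methyl-bearing carbon-carbon double bond and an imine carbon on the other side of the oxygen: `[H]/N=C1/C=C(C)[CH2:5][O:2]1>>CC1=[C:5]=[O+:2]C([NH-])=C1.[H][H]`. Both hydrogens leave the methylene carbon as dihydrogen: H5a-H5b forms, while C5-H5a and C5-H5b break. In the calculation, at the product end of the path the product molecules lie side by side in one complex.

Bond by bond, the Wiberg order (IAO basis, at B3LYP-D3(BJ)/def2-SVP) at the reactant end of the path, then at the transition state, then at the product end: H5a-H5b 0.00, 0.52, 0.98; C5-H5a 0.93, 0.44, 0.02; C5-H5b 0.93, 0.32, 0.02; O2-C5 0.96, 1.22, 1.37.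

The synchronicity at the transition state is 0.92: it is counted only over the bonds that form or break (H5a-H5b, C5-H5a and C5-H5b), not over those that only change their order, and 1 would mean that all of them have gone through the same share of their change in bond order.

Atom by atom, the IAO charge, at B3LYP-D3(BJ)/def2-SVP, in e at the reactant end of the path, the transition state, the product end: C5 -0.04, 0.00, -0.03; O2 -0.36, -0.27, -0.24; H5a 0.14, 0.10, 0.01; H5b 0.14, -0.05, -0.02.

H5b is one of the two hydrogens on the ring methylene carbon C5, the carbon that sits between the ring oxygen and the methyl-bearing alkene carbon. In the computed charges, among the named atoms H5b has become more negative by 0.19 e on the way to the transition state, more than any other.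

By the transition state the larger part of the shift in charge on the named atoms has taken place.

H5b is bonded to C5 in the starting ring and to H5a in the dihydrogen that leaves, and these are its two changing bonds. The Wiberg orders of an atom's own changing bonds, summed at the reactant end of the path, then at the transition state, then at the product end: H5b (H5a-H5b and C5-H5b): 0.93, 0.84, 1.00, with a value at the transition state that is neither its lowest nor its highest by as much as 0.10.

What does it cost to take both hydrogens off the one carbon C5 next to the ring oxygen? For this loss of dihydrogen from the methylene group the calculation gives a barrier in electronic energy above the minimum at the reactant end of the path at ωB97M-V/def2-TZVP//B3LYP-D3(BJ)/def2-SVP in the gas phase that comes to 93.5 kcal/mol.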